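How does the step `CC(C)C[C:3]1=[C:4](Cl)[C:7](=[O:8])[C:9](=[O:5])[O:6]1>>CC(C)C[C:3]([C:4](Cl)=[C:7]=[O:8])=[O:6].[C-:9]#[O+:5]` run: which bonds change, in what sequence, how high is the barrier, and where does the transition state lie?

The step drawn here, read from left to right, is a loss of carbon monoxide from a furan-2,3-dione to an alpha-oxoketene.

The reactant `CC(C)C[C:3]1=[C:4](Cl)[C:7](=[O:8])[C:9](=[O:5])[O:6]1` holds a five-membered ring. The ring oxygen O6 joins C3 to C9. C3 carries the isobutyl group and a double bond to C4, and C4 carries the chlorine. C7 is a carbonyl carbon with O8, C9 is a carbonyl carbon with O5, and C7 is bonded to C9, so two carbonyl groups sit side by side in the ring. On the other side of the arrow stand the open chain `CC(C)C[C:3](=[O:6])[C:4](Cl)=[C:7]=[O:8]` and carbon monoxide `[C-:9]#[O+:5]`. Reading the two sides against each other, two bonds break, O6-C9 and C9-C7, and C9 leaves with O5 as the diatomic fragment. C4-C3 drops to a single bond, O6-C3 rises to a double bond, C7-C4 rises to a double bond, and C9-O5 rises to a triple bond.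

From the structures alone, the forecaster reasoned that a full carbon-carbon single bond and an ester-type carbon-oxygen bond must go, while no newly formed bond would pay for them. It expected the triple bond of the leaving fragment and the loss of repulsion between the adjacent carbonyl groups to supply the driving force. The forecaster inferred a barrier height from that balance.

For the sequence, the forecaster reasoned that everything would depend on where charge could be parked. If C9-C7 stretched first, the electrons left on C7 would spread into the forming ketene unit, and C9 would become an acylium-like centre supported by the lone pairs of O6. The forecaster thought that the chlorine on C4 would tolerate the adjacent negative charge. Stretching O6-C9 first would give O6 an enolate-like stabilisation, yet it would put an acyl cation at C9 next to the carbonyl C7. The forecaster judged that arrangement unfavourable. It therefore expected C9-C7 to change before O6-C9.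

Stabilising interactions should build only once the carbon-carbon bond had stretched, and the forecaster judged that the transition state would be central. The two cleavages would share one descent with no intermediate shelf, so the forecaster expected a single stage.

The answer now follows the path from the reactant end. Barriers are counted from the minimum at the reactant end of the path; unless something else is named they are given in electronic energy, in the gas phase, at B3LYP-D3(BJ)/def2-SVP. For the bonds, by bond order is meant the Wiberg bond order in the IAO basis. The pair of ring bonds at C9 is what there is to look at along the climb.

50% into the stretch of the path in which the bonds change, the electronic energy at B3LYP-D3(BJ)/def2-SVP in the gas phase stands at 30.6 kcal/mol above the minimum at the reactant end of the path; O6-C9 is 2.12 Å long (bond order 0.22), C9-C7 is 2.12 Å long (0.33).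

Where does the top of the climb lie, and how high is it? The transition state lies at 55% of the stretch of the path in which the bonds change. Concerning its position, the blind forecast that the transition state would be central does not hold: judged by how far the bond changes have come, the transition state is late. The calculation gives a 30.7 kcal/mol barrier in electronic energy above the minimum at the reactant end of the path at B3LYP-D3(BJ)/def2-SVP in the gas phase. Beside it stands a 30.8 kcal/mol barrier in electronic energy above the minimum at the reactant end of the path at ωB97M-V/def2-TZVP//B3LYP-D3(BJ)/def2-SVP in the gas phase. The blind forecast of 31.0 kcal/mol for the barrier in electronic energy above the minimum at the reactant end of the path at B3LYP-D3(BJ)/def2-SVP in the gas phase came out 0.3 kcal/mol too high, which counts as a hit.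

Do the two ring bonds at C9 change together or one after the other? O6-C9 is half changed at 25% of the stretch of the path in which the bonds change, and C9-C7 is half changed at 43% of that stretch. On the sequence of the two bonds, the blind forecast that C9-C7 would change before O6-C9 along the path does not hold: along the path O6-C9 changes before C9-C7. The forecast that the path would run in one stage holds: the path has a single stage.

Past the top, the same pair of ring bonds can be read once more, at the far edge of the stretch.

100% into the stretch of the path in which the bonds change, the electronic energy at B3LYP-D3(BJ)/def2-SVP in the gas phase stands at 27.3 kcal/mol above the minimum at the reactant end of the path; O6-C9 is 2.51 Å long (bond order 0.07), C9-C7 is 2.73 Å long (0.04).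

At 100% of that stretch the path is not yet at its end: the energy there lies 5.0 kcal/mol above the minimum at the product end of the path. The calculation arrives at a 22.3 kcal/mol reaction energy in electronic energy between the minima at the two ends of the path at B3LYP-D3(BJ)/def2-SVP in the gas phase.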